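Which bonds have to be made and which broken in `CO[C:9](=[CH2:2])[O:6][CH2:7][C:5]#[C:8]c1cccc([N+](=O)[O-])c1>>CO[C:9]([CH2:2][C:8](c1cccc([N+](=O)[O-])c1)=[C:5]=[CH2:7])=[O:6]`? C2-C8 has to form and O6-C7 has to break. The step drawn here, read from left to right, is a propargyl Claisen-type [3,3]-sigmatropic rearrangement to an allene.

Read the atoms along the chain. C2 is the methylene end of a double bond to C9, C9 carries a methoxy group and O6, O6 is joined to C7, and C7 stands on C5, which is triple-bonded to C8, the carbon that bears the nitrophenyl ring. What else has to happen for the drawn product to appear? C9-O6 rises to a double bond, C2-C9 drops to a single bond, C7-C5 rises to a double bond, and C5-C8 ends as a double bond in the allene.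

Before any energy, what structures is it counted on? The saddle point and the minima on both sides were optimised at B3LYP-D3(BJ)/def2-SVP in the gas phase, and every other level here is a single point on those structures. At the saddle point the reacting atoms form a ring of six atoms.

Two questions stay open. How high is the barrier on these structures, and how far does that number differ from level to level? Unless something else is named, barriers are counted from the reactant at its lowest located minimum and given in electronic energy, in the gas phase, at B3LYP-D3(BJ)/def2-SVP. The calculation finds a 20.6 kcal/mol barrier in electronic energy above the reactant at its lowest located minimum at B3LYP-D3(BJ)/def2-SVP in the gas phase.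

Is that number tied to its level? A first single point on the same structures yields a 22.2 kcal/mol barrier in electronic energy above the reactant at its lowest located minimum at B3LYP/6-31G(d)//B3LYP-D3(BJ)/def2-SVP in the gas phase. What does a second one say? It yields a 17.7 kcal/mol barrier in electronic energy above the reactant at its lowest located minimum at B3LYP-D3(BJ)/6-31G(d)//B3LYP-D3(BJ)/def2-SVP in the gas phase. A third brings a 20.1 kcal/mol barrier in electronic energy above the reactant at its lowest located minimum at B3LYP-D3(BJ)/def2-TZVP//B3LYP-D3(BJ)/def2-SVP in the gas phase. Two further levels remain to be asked. The fourth yields a 25.1 kcal/mol barrier in electronic energy above the reactant at its lowest located minimum at M06-2X/6-31G(d)//B3LYP-D3(BJ)/def2-SVP in the gas phase. The fifth brings a 27.2 kcal/mol barrier in electronic energy above the reactant at its lowest located minimum at M06-2X/def2-TZVP//B3LYP-D3(BJ)/def2-SVP in the gas phase.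

The other end of the path needs the same questions. What separates the two minima? The calculation arrives at a reaction energy of -42.1 kcal/mol in electronic energy between the reactant and the product, each at its lowest located minimum at B3LYP-D3(BJ)/def2-SVP in the gas phase. The first single point yields a reaction energy of -38.8 kcal/mol in electronic energy between the reactant and the product, each at its lowest located minimum at B3LYP/6-31G(d)//B3LYP-D3(BJ)/def2-SVP in the gas phase. The second yields a reaction energy of -43.5 kcal/mol in electronic energy between the reactant and the product, each at its lowest located minimum at B3LYP-D3(BJ)/6-31G(d)//B3LYP-D3(BJ)/def2-SVP in the gas phase. The third brings a reaction energy of -40.6 kcal/mol in electronic energy between the reactant and the product, each at its lowest located minimum at B3LYP-D3(BJ)/def2-TZVP//B3LYP-D3(BJ)/def2-SVP in the gas phase. The fourth brings a reaction energy of -39.4 kcal/mol in electronic energy between the reactant and the product, each at its lowest located minimum at M06-2X/6-31G(d)//B3LYP-D3(BJ)/def2-SVP in the gas phase. The fifth yields a reaction energy of -36.7 kcal/mol in electronic energy between the reactant and the product, each at its lowest located minimum at M06-2X/def2-TZVP//B3LYP-D3(BJ)/def2-SVP in the gas phase.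

Now the barriers again, each set against the geometry's own level, in the same order. How large is each difference? For the first single point, in electronic energy in the gas phase, the change from B3LYP-D3(BJ)/def2-SVP to B3LYP/6-31G(d)//B3LYP-D3(BJ)/def2-SVP raises the barrier, counted from the reactant at its lowest located minimum, by 1.6 kcal/mol. For the second, in electronic energy in the gas phase, the change from B3LYP-D3(BJ)/def2-SVP to B3LYP-D3(BJ)/6-31G(d)//B3LYP-D3(BJ)/def2-SVP lowers the barrier, counted from the reactant at its lowest located minimum, by 2.9 kcal/mol. For the third, in electronic energy in the gas phase, the change from B3LYP-D3(BJ)/def2-SVP to B3LYP-D3(BJ)/def2-TZVP//B3LYP-D3(BJ)/def2-SVP moves the barrier, counted from the reactant at its lowest located minimum, by 0.5 kcal/mol: the two values count as about the same. For the fourth, in electronic energy in the gas phase, the change from B3LYP-D3(BJ)/def2-SVP to M06-2X/6-31G(d)//B3LYP-D3(BJ)/def2-SVP raises the barrier, counted from the reactant at its lowest located minimum, by 4.5 kcal/mol. For the fifth, in electronic energy in the gas phase, the change from B3LYP-D3(BJ)/def2-SVP to M06-2X/def2-TZVP//B3LYP-D3(BJ)/def2-SVP raises the barrier, counted from the reactant at its lowest located minimum, by 6.6 kcal/mol.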